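Question: for the loss of a hydrogen molecule from one ring carbon of `O=CC1C[O:5][CH2:8]1`, how does the barrier move when the level of theory is changed while the geometries stay as they are?

Three bonds are at stake on the drawn structures. C8-H8a breaks, C8-H8b breaks, and H8a-H8b forms. Both hydrogen atoms leave from the same carbon, C8, which is the ring carbon bonded to the ring oxygen O5. With labels the reactant reads `O=CC1C[O:5][CH2:8]1`. The products are the hydrogen molecule `[H][H]` and the four-membered ring `O=C[C@H]1C[O+:5]=[C-:8]1`. In this ring C8 is drawn with a formal negative charge, next to a formal positive charge on O5. In the same step O5-C8 rises to a double bond. The aldehyde group on the neighbouring ring carbon is drawn the same on both sides of the arrow. At the saddle point the reacting atoms C8, H8a and H8b form a ring of three atoms.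

The saddle point and the minima on both sides of it were optimised at B3LYP-D3(BJ)/def2-SVP in the gas phase; each other level enters as a single point on these geometries. How high is the climb, and by how much does the number move from one level to the next? One convention is needed beforehand: barriers are counted from the minimum at the reactant end of the path; unless something else is named they are given in electronic energy, in the gas phase, at B3LYP-D3(BJ)/def2-SVP.

The shifts are taken up in turn, beginning with the dispersion term. According to the calculation, at B3LYP-D3(BJ)/def2-SVP, in electronic energy, the D3(BJ) dispersion term moves the barrier, counted from the minimum at the reactant end of the path, by 0.8 kcal/mol, which counts as about the same. Next comes a change of both functional and basis set: in electronic energy in the gas phase, the change from B3LYP-D3(BJ)/def2-SVP to M06-2X/def2-TZVP//B3LYP-D3(BJ)/def2-SVP raises the barrier, counted from the minimum at the reactant end of the path, by 7.3 kcal/mol. For the remaining level, in electronic energy in the gas phase, the change from B3LYP-D3(BJ)/def2-SVP to ωB97M-V/def2-TZVP//B3LYP-D3(BJ)/def2-SVP raises the barrier, counted from the minimum at the reactant end of the path, by 4.6 kcal/mol.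

Now the barriers themselves, in the same order of levels. According to the calculation, on the geometries optimised at B3LYP-D3(BJ)/def2-SVP, the saddle point's and those of the minima on both sides, the barrier in electronic energy above the minimum at the reactant end of the path in the gas phase comes to 85.5 kcal/mol at B3LYP-D3(BJ)/def2-SVP, 86.3 kcal/mol at B3LYP/def2-SVP, 92.8 kcal/mol at M06-2X/def2-TZVP and 90.1 kcal/mol at ωB97M-V/def2-TZVP.

What does the step cost between its two end points? At the geometry's own level the calculation gives a 76.5 kcal/mol reaction energy in electronic energy between the minima at the two ends of the path at B3LYP-D3(BJ)/def2-SVP in the gas phase. With the dispersion term left out it gives a 76.3 kcal/mol reaction energy in electronic energy between the minima at the two ends of the path at B3LYP/def2-SVP//B3LYP-D3(BJ)/def2-SVP in the gas phase. The next level yields a 76.1 kcal/mol reaction energy in electronic energy between the minima at the two ends of the path at M06-2X/def2-TZVP//B3LYP-D3(BJ)/def2-SVP in the gas phase. The remaining level yields a 74.3 kcal/mol reaction energy in electronic energy between the minima at the two ends of the path at ωB97M-V/def2-TZVP//B3LYP-D3(BJ)/def2-SVP in the gas phase.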